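What do these two molecules carry at their reacting atoms, and which bonds differ between the two sides? Let us read the groups off the drawing: `CC(=O)[N-:1][N+:6](C)=[CH2:3].C=CC[CH:7]=[CH2:5]>>C=CC[C@H:7]1[N:1](C(C)=O)[N:6](C)[CH2:3][CH2:5]1`. The step drawn here, read from left to right, is a 1,3-dipolar cycloaddition of an azomethine imine to an alkene. In the azomethine imine, N1 bears an acetyl group and a formal negative charge. Its neighbour N6 bears a methyl group and a formal positive charge, and N6 is double-bonded to C3, a methylene end with two hydrogens. The other molecule is a diene, a chain of five carbons with a double bond at each end. Its reacting double bond joins C5, also a methylene end, to C7, which bears one hydrogen and the allyl group. The product side holds one neutral molecule, `C=CC[C@@H:7]1[CH2:5][CH2:3][N:6](C)[N:1]1C(C)=O`, with a five-membered ring made up of N1, N6, C3, C5 and C7. Two bonds are new: C3-C5 forms, and N1-C7 forms. C3-N6 drops to a single bond, and C5-C7 drops to a single bond. Neither nitrogen carries a formal charge on the product side, and C7 is a stereocentre as drawn. All energies are electronic energies in the gas phase; each reaction energy is taken between the separate, relaxed molecules of the two sides; only the level of the energy changes: the geometries are those of B3LYP-D3(BJ)/def2-SVP. The reaction energy of this step is -49.1 kcal/mol at M06-2X/def2-TZVP, -51.4 kcal/mol at ωB97M-V/def2-TZVP; that is a shift of -2.3 kcal/mol. In this class, with 238 steps counted, the shift has its median at -2.9 kcal/mol; -3.4 kcal/mol to -2.3 kcal/mol holds eight of ten; this step, one of those counted, lies at the upper end of that span. As to a further step of the class, the estimate of the reaction energy at ωB97M-V/def2-TZVP is the value at M06-2X/def2-TZVP less 2.9 kcal/mol; the margin is 0.6 kcal/mol, that span's farthest reach from its median; what the margin covers is the shift's spread among the counted steps, not the error of either level. This step by the rule: -49.1 kcal/mol less 2.9 kcal/mol comes to -52.0 kcal/mol, against -51.4 kcal/mol at ωB97M-V/def2-TZVP, 0.6 kcal/mol away, inside the margin.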